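What exactly is the barrier of `Cl[C:5]1=[CH:6][CH:8]=[CH:9]CC1.O=C(C(F)(F)F)[CH:4]=[CH2:3]>>O=C(C(F)(F)F)[C@H:4]1[C@:5]2(Cl)CC[C@@H:9]([CH:8]=[CH:6]2)[CH2:3]1`, and which number should I quote for it?

Let us begin with the bonds. Two bonds have to form, C5-C4 and C9-C3. No bond is lost outright. C4-C3 drops to a single bond, C5-C6 and C8-C9 each drop to a single bond, and C6-C8 rises to a double bond. C5 carries the chlorine, C4 carries the trifluoroacetyl group, and C3 is the methylene end of its partner. The atoms C5, C6, C8, C9, C3 and C4 form the ring of six reacting atoms at the transition state, which is endo and has the trifluoroacetyl carbonyl group s-cis to the reacting C4-C3 double bond. As drawn, from left to right, this step is a Diels-Alder reaction.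

Now to your question. One saddle point can be quoted as several numbers, all of them correct, and each belongs to a stated choice. So we have to ask some things in turn. How high is the saddle point? Where does it stand in each kind of energy? What happens on the same geometries at other levels? And what does a continuum medium do?

What follows is electronic energy at ωB97M-V/def2-TZVP on geometries from B3LYP-D3(BJ)/def2-SVP in the gas phase wherever nothing else is named, with each barrier counted from the separated molecules. On this footing, the saddle point stands at a barrier of 12.1 kcal/mol in electronic energy above the separated molecules at ωB97M-V/def2-TZVP//B3LYP-D3(BJ)/def2-SVP in the gas phase.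

Let us walk along the kinds of energy, one at a time. The next stop is a barrier of 14.0 kcal/mol in electronic energy with zero-point energy above the separated molecules at ωB97M-V/def2-TZVP//B3LYP-D3(BJ)/def2-SVP in the gas phase. Then comes a barrier of 13.2 kcal/mol in enthalpy above the separated molecules at ωB97M-V/def2-TZVP//B3LYP-D3(BJ)/def2-SVP in the gas phase. The stop after that is a barrier of 28.4 kcal/mol in free energy (harmonic, 1 atm) above the separated molecules at ωB97M-V/def2-TZVP//B3LYP-D3(BJ)/def2-SVP in the gas phase. Changing the treatment of the low modes brings us to a barrier of 28.9 kcal/mol in free energy (low modes after Grimme, 1 atm) above the separated molecules at ωB97M-V/def2-TZVP//B3LYP-D3(BJ)/def2-SVP in the gas phase.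

One choice remains, the standard state. For dissolved molecules, the standard state is the reference concentration at which a free energy is quoted, in place of a reference pressure. With that choice the harmonic treatment gives a barrier of 26.5 kcal/mol in free energy (harmonic, 1 M) above the separated molecules at ωB97M-V/def2-TZVP//B3LYP-D3(BJ)/def2-SVP in the gas phase. The low-mode treatment gives a barrier of 27.0 kcal/mol in free energy (low modes after Grimme, 1 M) above the separated molecules at ωB97M-V/def2-TZVP//B3LYP-D3(BJ)/def2-SVP in the gas phase.

Now hold the structures still and change the method. Keeping the structures of the saddle point and of the minima on both sides as B3LYP-D3(BJ)/def2-SVP gave them, the barrier in electronic energy above the separated molecules in the gas phase is 3.6 kcal/mol at B3LYP-D3(BJ)/def2-SVP, 2.3 kcal/mol at PBE0-D3(BJ)/def2-SVP, 13.2 kcal/mol at ωB97X-D/def2-TZVP and 12.1 kcal/mol at ωB97M-V/def2-TZVP. Seen as a shift, going from B3LYP-D3(BJ)/def2-SVP to PBE0-D3(BJ)/def2-SVP//B3LYP-D3(BJ)/def2-SVP, in electronic energy in the gas phase, lowers the barrier, counted from the separated molecules, by 1.3 kcal/mol. Seen the same way, going from B3LYP-D3(BJ)/def2-SVP to ωB97X-D/def2-TZVP//B3LYP-D3(BJ)/def2-SVP, in electronic energy in the gas phase, raises the barrier, counted from the separated molecules, by 9.6 kcal/mol.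

One more variation remains. First, going from the gas phase to a conductor-like polarizable continuum model of acetonitrile at B3LYP-D3(BJ)/def2-SVP, in electronic energy, lowers the barrier, counted from the separated molecules, by 1.3 kcal/mol. Next, going from the gas phase to the SMD (solvation model based on density) continuum model of acetonitrile at B3LYP-D3(BJ)/def2-SVP, in electronic energy, moves the barrier, counted from the separated molecules, by 0.8 kcal/mol, which counts as about the same. Then, going from the gas phase to a conductor-like polarizable continuum model of toluene at B3LYP-D3(BJ)/def2-SVP, in electronic energy, moves the barrier, counted from the separated molecules, by 0.6 kcal/mol, which counts as about the same. Finally, going from the gas phase to the SMD (solvation model based on density) continuum model of toluene at B3LYP-D3(BJ)/def2-SVP, in electronic energy, moves the barrier, counted from the separated molecules, by 0.5 kcal/mol, which counts as about the same.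

So much for the climb. Where does the step lead? The step has a -26.5 kcal/mol reaction energy in electronic energy between the minima at the two ends of the path at B3LYP-D3(BJ)/def2-SVP in the gas phase. It also has a -31.7 kcal/mol reaction energy in electronic energy between the minima at the two ends of the path at ωB97M-V/def2-TZVP//B3LYP-D3(BJ)/def2-SVP in the gas phase.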